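The bonds to be made and broken are read from the labelled step `[CH:4]#[N+:1][CH2-:8].Fc1ccccc1[C:3]#[CH:7]>>Fc1ccccc1[C:3]1=[CH:7][CH2:8][N:1]=[CH:4]1`. As drawn, from left to right, this step is a 1,3-dipolar cycloaddition of a nitrile ylide to an alkyne. Two bonds form, C4-C3 and C8-C7, and the drawing has no bond that breaks. The left side holds two molecules. The nitrile ylide is a chain of three heavy atoms: C4, a carbon with one hydrogen, stands at one end with a triple bond to N1, which bears a formal positive charge; C8, at the other end, is a methylene carbon with a formal negative charge and a single bond to N1. The alkyne is a fluorobenzene with an ethynyl group on the ring carbon next to the one that bears fluorine: C3 is the alkyne carbon attached to the ring, and C7 is the terminal alkyne carbon with one hydrogen. C4-C3 joins the hydrogen-bearing end of the ylide to the aryl-bearing alkyne carbon, and C8-C7 joins the methylene end to the terminal alkyne carbon. On the right side stands one neutral molecule, a five-membered ring of four carbons and one nitrogen, with the fluorophenyl group as its substituent. C3 and C7 are joined there by a double bond, where the alkyne has a triple bond. The carbon-nitrogen triple bond of the ylide appears as a double bond, and C8 is a methylene carbon between N1 and C7. Each reaction energy is taken between the separate, relaxed molecules of the two sides; electronic energies in the gas phase are used throughout; both levels are run on one set of geometries, from B3LYP-D3(BJ)/def2-SVP. At M06-2X/def2-TZVP this step's reaction energy is -91.4 kcal/mol; at ωB97M-V/def2-TZVP it is -95.6 kcal/mol; the shift is -4.2 kcal/mol. Within the class, over 296 counted steps, the shift has a median of -4.8 kcal/mol, eight of ten from -5.7 kcal/mol to -4.2 kcal/mol; this step is among those counted and lies at the upper end of that span. For a further step in this class, the class's rule gives that step's reaction energy at ωB97M-V/def2-TZVP as the one at M06-2X/def2-TZVP less 4.8 kcal/mol, usually to within 0.9 kcal/mol (how far that span reaches from its median); the margin is on the shift between the two levels alone, not on how accurate either level is. Worked on this step, -91.4 kcal/mol less 4.8 kcal/mol makes -96.2 kcal/mol, where ωB97M-V/def2-TZVP gives -95.6 kcal/mol, a gap of 0.6 kcal/mol, inside the margin.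

How often such an estimate holds was counted on some computed cases of the class; for further cases it may hold less often.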